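Start with me at the reactant end of the path, before any bond has started to change. The step in front of you is `Cl[C:6]([O:8][CH2:5][C:4]#[CH:1])=[CH2:3]>>Cl[C:6](=[O:8])[CH2:3][CH:1]=[C:4]=[CH2:5]`. As drawn, from left to right, this step is a propargyl Claisen-type [3,3]-sigmatropic rearrangement to an allene.

What is the molecule on the left? Read it atom by atom. C6 carries a chlorine, it carries O8, and it is doubly bonded to C3, a terminal methylene carbon. O8 is an ether oxygen, and its other bond runs to C5, a methylene carbon. C5 is joined to C4, and C4 is triply bonded to C1, the terminal alkyne carbon, which holds one hydrogen. You can trace an open chain of six atoms: C3, C6, O8, C5, C4, C1.

And the molecule on the right? The chlorine stays on C6, and C6 now carries O8 as a carbonyl oxygen, in an acid chloride. A single bond joins C6 to C3, and C3 is now a methylene carbon between the carbonyl carbon and C1. C1 keeps its hydrogen and is doubly bonded to C4, and C4 is doubly bonded to C5, the terminal methylene carbon of the allene.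

Which bonds must form and break? One of each. C3-C1 forms, a new bond between the two ends of the chain. O8-C5 breaks, and the ether link is lost. The drawing shows other bonds of the chain changing in the same step. C6-O8 rises to a double bond, and C3-C6 drops to a single bond. C5-C4 rises to a double bond, while C4-C1 goes from triple as drawn on the left to double as drawn on the right.

What does this step carry at the reacting atoms? C3 bears two hydrogens, C1 bears one, and C5 bears two. C4 bears no hydrogen. The chlorine is the one atom other than hydrogen attached to the chain, and it sits on C6, the neighbour of C3 and of O8. At the saddle point, the reacting atoms C3, C6, O8, C5, C4 and C1 form a ring of six atoms.

Counted from the minimum at the reactant end of the path, the energies are electronic, at B3LYP-D3(BJ)/def2-SVP in the gas phase; how far a bond has come is measured by the share made of its change in Wiberg bond order from end to end of the path. 20.5 kcal/mol up to the saddle point, -35.9 kcal/mol from end to end of the path. The saddle point has C3-C1 at 2.29 Å (bond order 0.29) and O8-C5 at 1.78 Å (bond order 0.53).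

35%: so far, on the mean, the two forming and breaking bonds have come at the saddle point; over 206 steps of the class, computed alike, the median is 39%, and the middle eight tenths run from 35% to 40%: this step lies at the lower edge of that span, within a point of its end. Halved at the median of their reaction energies, -23.6 kcal/mol, these steps show a median of 38% at the saddle points of the more downhill half and of 40% in the other half: in this class the bonds have come less far at the saddle points of the more downhill steps; this step is of the more downhill half. Its class beside two others computed alike, in the order of their median reaction energies; each gives that median and the median of how far the bonds have come at the saddle points: a 1,3-dipolar cycloaddition of a nitrile imine to an imine, 42 steps: -52.4 kcal/mol, 21%; this step's class, 206 steps: -23.6 kcal/mol, 39%; a 1,3-borotropic shift of an allylboron compound, 155 steps: +4.5 kcal/mol, 54%. On a next step of this step's class allow for 4 points to either side of the class's median: eight of ten or more of its steps lie within that; less far the more downhill that next step is.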